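The groups on and next to the reacting atoms stand in the structures as drawn: `C[C:6](=[O:1])[N:5](C)[Si:7](C)(C)c1ccco1>>C/[C:6]([O:1][Si:7](C)(C)c1ccco1)=[N:5]\C`. The step drawn here, read from left to right, is a 1,3-shift of a silyl group from nitrogen to oxygen. The reactant is a neutral tertiary amide whose nitrogen carries a silyl group. C6 is the carbonyl carbon: it bears a methyl group, a double bond to O1 and a single bond to N5. O1 is bound to C6 alone. N5 has three neighbours, namely C6, a methyl group and Si7, and it bears no hydrogen. Si7 has four neighbours: N5, two methyl groups and a furyl group. The furyl group is a five-membered ring of four carbons and one oxygen, attached to silicon through the ring carbon next to that oxygen. None of its ring atoms carries a label, and no bond within it changes between the two sides of the arrow. The two methyl groups on silicon and the methyl groups on C6 and N5 also appear unchanged on both sides. Four bonds change among the four labelled atoms. Si7-O1 forms, and Si7-N5 breaks. N5-C6 rises to a double bond, and C6-O1 drops to a single bond. The product is a neutral silyl imidate. Its new features are the link from O1 to silicon and the double bond from C6 to N5: O1 now bears C6 and Si7, N5 now bears C6 and its methyl group, and Si7 bears O1 in place of N5. On geometries from B3LYP-D3(BJ)/def2-SVP throughout: electronic energies in the gas phase, with barriers from the reactant at its lowest located minimum. 17.1 kcal/mol at B3LYP-D3(BJ)/def2-SVP, 14.9 kcal/mol at ωB97M-V/def2-TZVP: this step's barrier moves by -2.2 kcal/mol between the two. Of its class 77 steps are computed alike: for them that move has a median of -2.1 kcal/mol, and eight of ten lie between -3.8 kcal/mol and -1.5 kcal/mol: this step lies inside that span. A next step of this class computed alike: its barrier at B3LYP-D3(BJ)/def2-SVP plus the class's median, give or take 1.7 kcal/mol, is what to expect at ωB97M-V/def2-TZVP: it held in eight of ten or more of these steps. On this step itself 17.1 kcal/mol with the median added gives 15.0 kcal/mol, 0.1 kcal/mol from the 14.9 kcal/mol at ωB97M-V/def2-TZVP: within that allowance.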